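Question: what has to change in `CC/[CH:8]=[CH:1]/[CH2:2][B:4]1OCCO1>>CC[C@H:8]([CH:1]=[CH2:2])[B:4]1OCCO1`, and what correction does the barrier of this step take, both here and on a further reaction of its class?

The bond B4-C8 has to form and the bond B4-C2 has to break. As drawn, from left to right, this step is a 1,3-borotropic shift of an allylboron compound. The reactant is an open carbon chain with boron at one end. An ethyl group stands on C8, a double bond drawn trans joins C8 to C1, and C1 is joined to the methylene carbon C2, which carries B4. Boron has three bonds in this structure: one to C2 and two to oxygen. Those two oxygens belong to a five-membered ring, the cyclic ester of ethylene glycol, made of boron, two oxygens and two methylene carbons. C2 bears two hydrogens, while C1 and C8 bear one each. C2 and C8 are each joined to C1, so the three carbons form an allyl unit with boron on one of its ends.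

In this step B4 leaves C2 and becomes attached to C8, the other end of the allyl unit. C1-C8 drops to a single bond, and C2-C1 rises to a double bond. No hydrogen changes its carbon, the ethyl group stays on C8, and the ring on boron keeps both of its boron-oxygen bonds. Reactant and product are isomers, and neither structure carries a formal charge.

The product has a new boron-carbon bond at C8 and a new terminal double bond, with C2 as a methylene end that bears no boron. C8 now bears hydrogen, the ethyl group, C1 and B4. Four different groups stand on C8, and the product is drawn with one configuration there.

B3LYP-D3(BJ)/def2-SVP for energies, geometries and harmonic frequencies alike, an ideal gas at 298.15 K and 1 atm; in this class one molecule passes through the saddle point, and barriers count from the reactant at its lowest located minimum. From electronic to Gibbs free energy a barrier adds three changes: zero-point energy, thermal enthalpy, and entropy times minus the temperature. This reaction's barrier: 42.3 kcal/mol in electronic energy, 44.8 kcal/mol in free energy; the correction is +2.5 kcal/mol. By itself the entropy term is +4.2 kcal/mol: on one molecule's way to the saddle point, translation and nearly all rotation stay as they were. Over 131 counted reactions of the class: a median of +2.8 kcal/mol, +1.4 kcal/mol to +4.1 kcal/mol for four in five; here it lies inside that range. What to try on a further reaction of the class: add 2.8 kcal/mol, allow a margin of 1.4 kcal/mol; at least four cases in five stayed inside that. 42.3 kcal/mol plus 2.8 kcal/mol makes 45.1 kcal/mol; computed: 44.8 kcal/mol; the gap, 0.3 kcal/mol, lies inside the margin.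

How often such an estimate holds was counted on some computed cases of the class; for further cases it may hold less often.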